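This case begins with two small partners, drawn in one line as `CC(C)C[C:4]#[CH:9].C[BH:3]C>>CC(C)C[C:4](=[CH2:9])[B:3](C)C`. In the alkyne `CC(C)C[C:4]#[CH:9]`, C4 is the inner carbon of the triple bond: it carries a methylene group, and that methylene group leads on to a branched carbon with two methyl groups. C9 is the outer carbon of the triple bond and carries one hydrogen and nothing else. In `C[BH:3]C`, B3 carries two methyl groups and H3, and those three are its only substituents as drawn. On the product side, `CC(C)C[C:4](=[CH2:9])[B:3](C)C`, B3 stands on C4 with its two methyl groups, C9 is a methylene end bearing the former H3, and C4-C9 is drawn as a double bond. Read from the drawing, C4-B3 and C9-H3 are the new bonds, and B3-H3 is lost. Boron and hydrogen therefore end up on neighbouring carbons, with boron on the carbon that carries the alkyl chain.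

The step drawn here, read from left to right, is a hydroboration of an alkyne by a free monomeric borane, boron and hydrogen adding to one side over four centres.

What the drawing leaves open is the energy of the step and the order of its bond changes. Here the level is B3LYP-D3(BJ)/def2-SVP in the gas phase, energies are told in electronic energy and a barrier is measured from the complex of the two partners, save where something else is named. The bond orders are of Wiberg's kind, in the IAO basis.

The four atoms to watch along the path are B3, C4, C9 and H3. 2% of the way along the stretch of the path in which the bonds change, the electronic energy at B3LYP-D3(BJ)/def2-SVP in the gas phase lies 2.4 kcal/mol above the complex of the two partners; C4-B3 measures 2.34 Å (bond order 0.18), C9-H3 measures 2.37 Å (0.01), B3-H3 measures 1.22 Å (0.94).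

How high is the barrier on this path? The calculation gives a 6.0 kcal/mol barrier at B3LYP-D3(BJ)/def2-SVP in the gas phase, in electronic energy, above the complex of the two partners. Beside it stands a 6.7 kcal/mol barrier at ωB97M-V/def2-TZVP//B3LYP-D3(BJ)/def2-SVP in the gas phase, in electronic energy, above the complex of the two partners. The path runs in one stage.

Where does the transition state lie? 44% of the stretch of the path in which the bonds change lies before the transition state. Judged by how far the bond changes have come at the transition state, 29% on average (under 40% early, over 60% late), the transition state is early; the per cent of the stretch says where it lies on the way, which is another measure.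

Do the new bonds at C4 and C9 change together or one after the other? Along the path C9-H3 lags behind C4-B3. C4-B3 reaches half of its change at 44% of the stretch of the path in which the bonds change, and C9-H3 reaches half of its change at 60% of that stretch. For the bond that breaks, B3-H3 reaches half of its change at 58% of that stretch.

Which of the two new bonds has come further at the transition state? At the transition state, C4-B3 is further along than C9-H3. And where does B3-H3 stand there against C4-B3? At the transition state, B3-H3 is less advanced than C4-B3.

The atom to follow now is H3, which the drawn product carries on C9, with B3 bonded to C4. 76% of the way along the stretch of the path in which the bonds change, the electronic energy at B3LYP-D3(BJ)/def2-SVP in the gas phase lies 12.4 kcal/mol below the complex of the two partners; C4-B3 measures 1.56 Å (bond order 0.89), C9-H3 measures 1.14 Å (0.78), B3-H3 measures 1.71 Å (0.15). At 76% of that stretch the path is not yet at its end: the energy there lies 31.3 kcal/mol above the minimum at the product end of the path. The step comes with a reaction energy of -43.7 kcal/mol at B3LYP-D3(BJ)/def2-SVP in the gas phase, in electronic energy, between the minima at the two ends of the path.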